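`O=C(O)c1cc(NC(=O)C2CCCC2)c([c:8]c1F)N(C[CH:3]=[CH2:5])C(C)=O`

The bonds at issue are C5-C8 and C5-C3, in the step `O=C(O)c1cc(NC(=O)C2CCCC2)c([c:8]c1F)N(C[CH:3]=[CH2:5])C(C)=O>>c1(F)c(C(O)=O)cc(NC(C2CCCC2)=O)c2N(C(C)=O)C[CH:3][CH2:5][c:8]21`. The step is a closure of a six-membered ring by an aryl radical on an allyl group. C5-C8 is the one bond drawn as new: it joins C5, the terminal methylene carbon of the allyl group, to C8, the ring carbon that carries the unpaired electron in the reactant. No bond is drawn as breaking. C5-C3 becomes single, and in the product the unpaired electron stands on C3.

What sits around these atoms? C8 lies between the ring carbon bearing fluorine and the ring carbon bearing the nitrogen. That nitrogen holds an acetyl group and the allyl chain, which ties C5 to the nitrogen through C3 and a methylene group. The aromatic ring also carries a carboxylic acid group and a cyclopentane amide group, neither of them bonded to C8.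

Two questions concern the transition state: how close have C5 and C8 come, and how much of its double-bond length has C5-C3 given up? For reference, the drawn double bond shows C5-C3 of length 1.32 Å in the path's first minimum. The calculated geometry has C5-C8 of length 2.36 Å at the saddle, with C5-C3 of length 1.34 Å in the transition structure. The ring-closed structure has C5-C8 of length 1.51 Å at the path's product end and a C5-C3 distance of 1.49 Å in the path's last minimum.

How high, then, is this step? For the energies, the scale is gas-phase electronic energy, from the minimum on the reactant side. The origin of energies and structures is OrbMol v2 (a neural network potential). The closure has a barrier of 2.8 kcal/mol. And where does the step finish? The calculation assigns it a -41.2 kcal/mol reaction energy, from start to end of the path. The path was traced from a single starting conformer. The potential stands in for ωB97M-V with def2-TZVPD.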